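`C[CH:4](NC(O)[CH:1]=[CH2:8])[OH:3]`

Two bonds have to be made and two broken. C1-H4 forms and C8-H3 forms, while C4-H4 breaks and O3-H3 breaks. The starting material is `C[CH:4](NC(O)[CH:1]=[CH2:8])[OH:3]`: a vinyl group, C1 and C8, hangs on one side of the nitrogen, and on the other side sits C4, which carries a methyl group, the hydrogen H4 and the hydroxyl group made of O3 and H3. In the product `C[C:4](NC(O)[CH2:1][CH3:8])=[O:3]` both hydrogens have gone across to the vinyl carbons. C4-O3 rises to a double bond, and C1-C8 drops to a single bond. Read plainly, one end of the molecule hands a pair of hydrogens to the other end, which leaves an ethyl group on one side and an acetamide carbonyl on the other.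

At the saddle point the reacting atoms form a ring of six atoms: C1, H4, C4, O3, H3 and C8. The geometries of this saddle point and of the minima on both sides were optimised at B3LYP-D3(BJ)/def2-SVP; every other level named below is a single point on those geometries.

How high is the climb to that ring? How much energy is released once both hydrogens have arrived? And how far does each number depend on the level that is asked?

A word on conventions comes in here: unless something else is named, an energy here is an electronic energy at B3LYP-D3(BJ)/def2-SVP in the gas phase, and a barrier is counted from the minimum at the reactant end of the path. At the geometry's own level the calculation finds a barrier in electronic energy above the minimum at the reactant end of the path at B3LYP-D3(BJ)/def2-SVP in the gas phase that comes to 47.1 kcal/mol. For the whole step it returns a reaction energy in electronic energy between the minima at the two ends of the path at B3LYP-D3(BJ)/def2-SVP in the gas phase that comes to -37.4 kcal/mol.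

Next is the same functional and basis set with the dispersion term switched off. That single point yields a barrier in electronic energy above the minimum at the reactant end of the path at B3LYP/def2-SVP//B3LYP-D3(BJ)/def2-SVP in the gas phase that comes to 47.8 kcal/mol. As for the term itself, at B3LYP-D3(BJ)/def2-SVP, in electronic energy, the D3(BJ) dispersion term moves the barrier, counted from the minimum at the reactant end of the path, by 0.7 kcal/mol, which counts as about the same. The step as a whole comes with a reaction energy in electronic energy between the minima at the two ends of the path at B3LYP/def2-SVP//B3LYP-D3(BJ)/def2-SVP in the gas phase that comes to -37.6 kcal/mol.

The remaining level differs in both functional and basis set. Here the computed result is a barrier in electronic energy above the minimum at the reactant end of the path at ωB97M-V/def2-TZVP//B3LYP-D3(BJ)/def2-SVP in the gas phase that comes to 52.3 kcal/mol. The matching value for the whole step is a reaction energy in electronic energy between the minima at the two ends of the path at ωB97M-V/def2-TZVP//B3LYP-D3(BJ)/def2-SVP in the gas phase that comes to -33.8 kcal/mol. Set against the geometry's own level, in electronic energy in the gas phase, the change from B3LYP-D3(BJ)/def2-SVP to ωB97M-V/def2-TZVP//B3LYP-D3(BJ)/def2-SVP raises the barrier, counted from the minimum at the reactant end of the path, by 5.2 kcal/mol.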